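A: In `C[C:6]1(C)[CH:7]=[CH:4][C:9](c2ccccc2Cl)=[CH:8][S:1]1>>C[C:6](C)=[CH:7]/[CH:4]=[C:9](/c1ccccc1Cl)[CH:8]=[S:1]` the one bond that has to break is S1-C6, and no bond forms between atoms that stood apart.

B: What happens to the rest of the ring?

A: The six-membered ring of the reactant runs S1, C8, C9, C4, C7, C6. S1-C8 rises to a double bond, C6-C7 rises to a double bond, and C4-C9 rises to a double bond. C7-C4 drops to a single bond, and C9-C8 drops to a single bond. The two methyl groups stay on C6, and the chlorinated benzene ring stays on C9.

A: The step drawn here, read from left to right, is a six-electron ring opening of a 2H-thiopyran, in which the bond from sulfur to the saturated ring carbon breaks, to an open-chain thiocarbonyl compound with a cis middle double bond.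

B: Where were the structures found?

A: The saddle point and the minima on both sides were optimised at B3LYP-D3(BJ)/def2-SVP. Every other level here is a single point on those geometries.

B: How high is the saddle point above the ring, then, and what number does each level give?

A: What follows is electronic energy at B3LYP-D3(BJ)/def2-SVP in the gas phase wherever nothing else is named, with each barrier counted from the reactant at its lowest located minimum. The ring opening has a 23.7 kcal/mol barrier at B3LYP-D3(BJ)/def2-SVP in the gas phase, in electronic energy, above the reactant at its lowest located minimum.

B: And the second level?

A: On those geometries the second level yields a 28.8 kcal/mol barrier at PBE0-D3(BJ)/def2-TZVP//B3LYP-D3(BJ)/def2-SVP in the gas phase, in electronic energy, above the reactant at its lowest located minimum.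

B: The third?

A: There the calculation has a 30.5 kcal/mol barrier at ωB97X-D/def2-TZVP//B3LYP-D3(BJ)/def2-SVP in the gas phase, in electronic energy, above the reactant at its lowest located minimum.

B: Now the open-chain product. Where does it lie against the ring at each of these levels?

A: The step from the ring to the thiocarbonyl chain carries a reaction energy of 13.5 kcal/mol at B3LYP-D3(BJ)/def2-SVP in the gas phase, in electronic energy, between the reactant and the product, each at its lowest located minimum. The second level yields a reaction energy of 17.8 kcal/mol at PBE0-D3(BJ)/def2-TZVP//B3LYP-D3(BJ)/def2-SVP in the gas phase, in electronic energy, between the reactant and the product, each at its lowest located minimum. The third level yields a reaction energy of 17.0 kcal/mol at ωB97X-D/def2-TZVP//B3LYP-D3(BJ)/def2-SVP in the gas phase, in electronic energy, between the reactant and the product, each at its lowest located minimum.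

B: Back to the saddle point. How far does each single-point barrier stand from the number at the geometry's own level?

A: Going from B3LYP-D3(BJ)/def2-SVP to PBE0-D3(BJ)/def2-TZVP//B3LYP-D3(BJ)/def2-SVP, in electronic energy in the gas phase, raises the barrier, counted from the reactant at its lowest located minimum, by 5.1 kcal/mol.

B: And for the third level?

A: Going from B3LYP-D3(BJ)/def2-SVP to ωB97X-D/def2-TZVP//B3LYP-D3(BJ)/def2-SVP, in electronic energy in the gas phase, raises the barrier, counted from the reactant at its lowest located minimum, by 6.8 kcal/mol.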